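In `CS(=O)(=O)[N:1]=[N+:7]=[N-:8].CCOC[C:5]#[CH:2]>>CCOC[c:5]1[n:1](S(C)(=O)=O)[n:7][n:8][cH:2]1`, the azide carries a methanesulfonyl group, bonded through its sulfur to N1. The far end of the azide, N8, bears no substituent, and N7 stands between the two. In the alkyne, C2 is the terminal carbon and carries a hydrogen, while C5 carries an ethoxymethyl chain, joined through its methylene carbon.

As drawn, from left to right, this step is a 1,3-dipolar cycloaddition of an azide to an alkyne.

Two bonds form: N1-C5 and N8-C2. The product holds a five-membered ring. In it the methanesulfonyl group stays on N1, the ethoxymethyl chain stays on the neighbouring C5, and C2 keeps its hydrogen.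

The saddle point and the minima on both sides were optimised at B3LYP-D3(BJ)/def2-SVP in the gas phase. Every other level here is a single point on those structures. What does going from the level of the geometry to each other level do to the barrier? How high is the barrier at each level? And what reaction energy stands beside it? What follows is electronic energy at B3LYP-D3(BJ)/def2-SVP in the gas phase, with each barrier counted from the separated molecules, wherever nothing else is named.

Take the shifts one level at a time. For the first single point, with B3LYP-D3(BJ)/def2-SVP as the reference, B3LYP/6-31G(d)//B3LYP-D3(BJ)/def2-SVP gives a barrier, counted from the separated molecules, that is 8.8 kcal/mol higher, in electronic energy in the gas phase. Next stand two levels that share one functional and differ in basis set. On the first of them, with B3LYP-D3(BJ)/def2-SVP as the reference, M06-2X/6-311+G(d,p)//B3LYP-D3(BJ)/def2-SVP gives a barrier, counted from the separated molecules, that is 7.4 kcal/mol higher, in electronic energy in the gas phase. On the second, with B3LYP-D3(BJ)/def2-SVP as the reference, M06-2X/def2-TZVP//B3LYP-D3(BJ)/def2-SVP gives a barrier, counted from the separated molecules, that is 12.1 kcal/mol higher, in electronic energy in the gas phase. Another two levels come after these, sharing a second functional on those same two basis sets. For the first of this pair, with B3LYP-D3(BJ)/def2-SVP as the reference, ωB97X-D/6-311+G(d,p)//B3LYP-D3(BJ)/def2-SVP gives a barrier, counted from the separated molecules, that is 7.3 kcal/mol higher, in electronic energy in the gas phase. For the second, with B3LYP-D3(BJ)/def2-SVP as the reference, ωB97X-D/def2-TZVP//B3LYP-D3(BJ)/def2-SVP gives a barrier, counted from the separated molecules, that is 11.5 kcal/mol higher, in electronic energy in the gas phase.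

Now the barriers themselves, in the same order. Keeping the structures of the saddle point and of the minima on both sides as B3LYP-D3(BJ)/def2-SVP gave them, the barrier in electronic energy above the separated molecules in the gas phase is 9.5 kcal/mol at B3LYP-D3(BJ)/def2-SVP, 18.3 kcal/mol at B3LYP/6-31G(d), 16.9 kcal/mol at M06-2X/6-311+G(d,p), 21.6 kcal/mol at M06-2X/def2-TZVP, 16.8 kcal/mol at ωB97X-D/6-311+G(d,p) and 21.0 kcal/mol at ωB97X-D/def2-TZVP.

What remains is the energy between the two ends of the path, from the separated azide and alkyne to the ring. The calculation has a reaction energy that comes to -71.4 kcal/mol between the separate, relaxed molecules of the two sides, in electronic energy at B3LYP-D3(BJ)/def2-SVP in the gas phase. The first single point has a reaction energy that comes to -62.3 kcal/mol between the separate, relaxed molecules of the two sides, in electronic energy at B3LYP/6-31G(d)//B3LYP-D3(BJ)/def2-SVP in the gas phase. The next pair has a reaction energy that comes to -68.7 kcal/mol between the separate, relaxed molecules of the two sides, in electronic energy at M06-2X/6-311+G(d,p)//B3LYP-D3(BJ)/def2-SVP in the gas phase and a reaction energy that comes to -63.6 kcal/mol between the separate, relaxed molecules of the two sides, in electronic energy at M06-2X/def2-TZVP//B3LYP-D3(BJ)/def2-SVP in the gas phase. The last pair has a reaction energy that comes to -69.2 kcal/mol between the separate, relaxed molecules of the two sides, in electronic energy at ωB97X-D/6-311+G(d,p)//B3LYP-D3(BJ)/def2-SVP in the gas phase and a reaction energy that comes to -65.1 kcal/mol between the separate, relaxed molecules of the two sides, in electronic energy at ωB97X-D/def2-TZVP//B3LYP-D3(BJ)/def2-SVP in the gas phase.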